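In `c1cc(C2CCC2)c[c:8]([N+:7]#[C-:4])c1>>c1cc(C2CCC2)c[c:8]([C:4]#[N:7])c1`, the reacting atoms are C8, N7 and C4, and the groups on them can be read off the left-hand side. C8 is a carbon of a benzene ring, and each of its two ring neighbours carries a hydrogen. N7 is bonded to C8 and bears a formal positive charge. C4 is the terminal atom of the isocyano group: it is bonded to N7 alone, by a triple bond, and bears a formal negative charge. The two formal charges cancel, so the reactant is neutral overall.

The step drawn here, read from left to right, is a rearrangement of an isocyanide to a nitrile.

What else does the reactant carry? A cyclobutyl group, a saturated ring of four carbons, is joined through one of its carbons to the benzene ring. One ring carbon bearing a hydrogen separates that point of attachment from C8, which places the two substituents meta to each other.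

Which bonds change? C8-N7 breaks and C8-C4 forms. The group on the ring keeps its two atoms, and the atom joined to the ring changes from N7 to C4. The triple bond within the group is drawn on both sides of the arrow, and the bonds of the benzene ring and the cyclobutyl group are the same on both sides.

What is new in the product `[N:7]#[C:4][c:8]1cccc(C2CCC2)c1`? The new bond is C8-C4: C8 now bears a cyano group through C4, N7 is the terminal atom, and neither C4 nor N7 carries a formal charge.

On geometries from B3LYP-D3(BJ)/def2-SVP throughout: electronic energies in the gas phase, with barriers from the reactant at its lowest located minimum. From B3LYP-D3(BJ)/def2-SVP to ωB97M-V/def2-TZVP this step's barrier goes from 42.1 kcal/mol to 37.1 kcal/mol: by -5.0 kcal/mol. Of its class 192 steps are computed alike: for them that move has a median of -5.0 kcal/mol, and eight of ten lie between -5.7 kcal/mol and -4.8 kcal/mol: this step lies inside that span. The barrier at B3LYP-D3(BJ)/def2-SVP with the class's median added came within 0.7 kcal/mol of the barrier at ωB97M-V/def2-TZVP in eight of ten or more of these steps: allow for as much on a next step of the class. On this step itself 42.1 kcal/mol with the median added gives 37.1 kcal/mol, 0.0 kcal/mol from the 37.1 kcal/mol at ωB97M-V/def2-TZVP: within that allowance.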